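Start with what the forecaster could see, and what it could not. It had the structures and the bonds that change, and it had no number from the calculation. You have the same view here: `n1c2c(cc(cc2)-n2nnc(C(N[c:4]3[cH:7][c:1](C(C)=O)ccc3)=O)c2C)c(-c2ccccc2)o1.[CH3:2]>>c1(ccccc1)-c1c2c(ccc(-n3nnc(C(=O)N[C:4]4[C@H:7]([C:1](C(C)=O)=CC=C4)[CH3:2])c3C)c2)no1`.

Read the left side first. The substrate has a six-membered aromatic ring with an acetyl group on C1 and an amide nitrogen on C4, and C7 lies between those two carbons. C2 is the carbon of the methyl radical. What has to change? C7-C2 forms, while C4-C7 and C1-C7 drop to single bonds.

The change drawn is an addition of a small carbon radical to a carbon of a six-membered aromatic ring.

How would you reach a barrier from the structures alone? The forecaster reasoned from the electronic barrier of an unactivated benzene ring. It argued that the substituents should lower that barrier somewhat. It reasoned that attack at C7 would place the unpaired electron mainly on C1, C4 and the ring carbon para to C7. The forecaster expected the acetyl group to spread the spin into its carbonyl. It expected the lone pair of the amide nitrogen to help the neighbouring radical centre as well. The forecaster reasoned that two species combining into one would pay an entropy penalty on top of the electronic barrier.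

And the new bond? The forecaster expected an early transition state with the forming bond long. It thought the substituents would shift that transition state slightly earlier than for benzene.

Now for the calculation. The zero is the separated molecules, with gas-phase free energy (298 K and 1 atm, low modes after Grimme). The source of geometries and energies is OrbMol v2, which is a neural network potential.

How large is the barrier? This addition has a barrier that comes to 17.7 kcal/mol. The blind forecast of 17.0 kcal/mol for the barrier turned out 0.7 kcal/mol too low. For the step as a whole, the computation gives a reaction energy of -5.6 kcal/mol between the separated, relaxed molecules of the two sides. The path started from a single starting conformer.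

Turn next to the two ring bonds at C7. You read C4-C7 measuring 1.39 Å at the reactant end and C1-C7 measuring 1.39 Å in the path's first minimum. What do they measure at the transition state? The optimised structure shows C4-C7 measuring 1.42 Å at the saddle point and C1-C7 measuring 1.41 Å at the saddle. On the other side of the reaction you find C4-C7 of length 1.51 Å in the path's last minimum and C1-C7 measuring 1.50 Å at the path's end. Beside them stands C7-C2 measuring 1.55 Å at the end of the path.

What about the new bond at the transition state? The computation finds C7-C2 measuring 2.23 Å at the transition state. The forecast of 2.28 Å for C7-C2 ended up 0.05 Å too long. The potential was built to copy ωB97M-V/def2-TZVPD. The energy of the separated reactants was raised by four tenths of a kcal/mol, to agree with DFT on like steps.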